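Which groups sit on the reacting atoms of `[CH:2]#[N+:9][CH2-:3].C/[CH:4]=[N:7]/c1ccc(Cl)cc1>>C[C@H:4]1[CH:2]=[N:9][CH2:3][N:7]1c1ccc(Cl)cc1`? On the left, C2 carries one hydrogen, and C3 carries two hydrogens and the formal negative charge. Between them stands N9 with the formal positive charge. C4 carries a methyl group and one hydrogen, and N7 carries a phenyl ring with a chlorine atom in the para position.

As drawn, from left to right, this step is a 1,3-dipolar cycloaddition of a nitrile ylide to an imine.

What is each molecule? The nitrile ylide is a chain of three heavy atoms: C2 is triple-bonded to N9, and N9 is singly bonded to C3. The imine has a double bond between C4 and N7. The product `C[C@H]1C=NCN1c1ccc(Cl)cc1` is one molecule, a five-membered ring of three carbons and two nitrogens, and it bears no formal charge.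

Which bonds are new? C2-C4 forms, joining the hydrogen-bearing end of the ylide to the methyl-bearing carbon of the imine. C3-N7 forms, joining the methylene end to the aryl-bearing nitrogen, and closes the ring.

Which bonds are gone? As drawn, no link between two atoms breaks. C4-N7 drops to a single bond. The triple bond of the ylide stands in the product as a double bond.

What is new at the reacting atoms? C4 is a stereocentre, drawn with one defined configuration, and N7 has three carbon neighbours.

One set of geometries, optimised at B3LYP-D3(BJ)/def2-SVP, serves both levels; by reaction energy is meant the difference between the separate, relaxed molecules of the two sides; all energies are electronic energies in the gas phase. This step's reaction energy is -64.0 kcal/mol at B3LYP-D3(BJ)/def2-SVP and -58.0 kcal/mol at B3LYP-D3(BJ)/def2-TZVP: a shift of +6.0 kcal/mol. Among the 45 steps counted for this class, the shift has its median at +5.9 kcal/mol; +5.2 kcal/mol to +7.0 kcal/mol holds eight of ten; among those counted, this step lies inside that span. For a further step of this class, its reaction energy at B3LYP-D3(BJ)/def2-SVP plus 5.9 kcal/mol stands for the one at B3LYP-D3(BJ)/def2-TZVP, give or take 1.1 kcal/mol (how far the span above reaches from its median); the margin tells how well the one level can stand in for the other in this class, not how accurate either is. On this step: -64.0 kcal/mol plus 5.9 kcal/mol gives -58.1 kcal/mol; at B3LYP-D3(BJ)/def2-TZVP the calculation gives -58.0 kcal/mol; 0.1 kcal/mol apart, inside the margin. This step's reaction energy is better taken from ωB97M-V/def2-TZVP, which on the same geometries gives -67.8 kcal/mol.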